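`C[N@@+:4](c1ccccc1)([CH2:7][C:8]#[CH:3])[O-:5]>>C[N:4](c1ccccc1)[O:5][CH:3]=[C:8]=[CH2:7]`

`C[N@@+:4](CC#N)([CH2:7][C:8]#[CH:3])[O-:5]>>C[N:4](CC#N)[O:5][CH:3]=[C:8]=[CH2:7]`

As drawn, from left to right, either reaction is a [2,3] shift of propargylamine N-oxides to O-allenyl hydroxylamines.

The two reactions differ at one place, the group on N4: the phenyl member has a phenyl ring there, joined through one ring carbon, and the cyanomethyl member has a cyanomethyl group, joined through its methylene carbon, which in turn bears the cyano group. The rest of the drawing is common to both. In each reactant N4 carries four substituents: a methyl group, the varied group, O5 and the methylene carbon C7. N4 bears the formal positive charge and O5 the formal negative one. C7 is joined to C8, and C8 is joined by a triple bond to the terminal carbon C3, which carries one hydrogen. In each reaction the new bond C3-O5 forms and C7-N4 breaks. C8-C7 rises to a double bond, and C3-C8, a triple bond in the reactant, is a double bond in the product. The varied group stands directly on N4, an atom that loses a bond in the reaction. In each product O5 links N4 to C3, N4 carries no formal charge, and C3, C8 and C7 make up an allene with C7 as its methylene end.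

Every barrier below is an electronic energy at B3LYP-D3(BJ)/def2-SVP; gaps of 1.0 kcal/mol or less are left uncalled; one set of geometries, from the gas phase, serves both media; either member's barrier starts from the reactant at its lowest located minimum.

The barriers in the gas phase are 12.6 kcal/mol for the phenyl member and 13.8 kcal/mol for the cyanomethyl member; between the two lies a gap of 1.2 kcal/mol, the phenyl member being the lower.

For the phenyl member the barrier in a conductor-like polarizable continuum model of toluene is 13.9 kcal/mol, for the cyanomethyl member it is 15.8 kcal/mol; between the two lies a gap of 1.9 kcal/mol, the phenyl member being the lower.

Between the gas phase and the conductor-like model of toluene the two barriers move by +1.3 kcal/mol (the phenyl member) and +2.0 kcal/mol (the cyanomethyl member); the gap between the two, counted as the cyanomethyl member's barrier less the phenyl member's, changes from +1.2 kcal/mol to +1.9 kcal/mol, by 0.7 kcal/mol.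

Across 46 counted pairs of 36 reactions in this class, a gap moves by 0.2 kcal/mol in the median where a barrier moves by 1.6 kcal/mol (sizes alone), and by 0.4 kcal/mol or less in eight pairs of ten; of the 18 pairs whose gap is called in the gas phase, the order in the conductor-like model of toluene is the same in 15, the reverse in none and too close to call in 3; the class's count takes in this pair too.

With a further pair of the class in view, the estimate of the gap in the conductor-like model of toluene is the gap in the gas phase, to within 0.4 kcal/mol in eight cases of ten; the barriers themselves move at least twice as far: 1.6 kcal/mol in the median against 0.2 kcal/mol; these numbers are on the change of medium alone, not on how true the continuum model is.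

Worked on this pair: a move of 0.7 kcal/mol, beyond the allowance of 0.4 kcal/mol; and the order stands: the lower barrier is the phenyl member's in the gas phase and in the conductor-like model of toluene.

How often such an estimate holds was counted on some computed cases of the class; for further cases it may hold less often.

Outside that comparison, on the same geometries, the more reliable ωB97M-V/def2-TZVP gives gas-phase barriers of 22.6 kcal/mol for the phenyl member and 22.5 kcal/mol for the cyanomethyl member. By those values the two barriers are too close to rank. In toluene, by the same solvent shifts as above, they become 23.9 kcal/mol for the phenyl member and 24.5 kcal/mol for the cyanomethyl member, so there the two barriers are too close to rank.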